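`[CH3:7][OH:5].FC(F)[C:9](C(F)(F)F)=[O:1]>>[CH2:7]=[O:5].FC(F)[C@@H:9](C(F)(F)F)[OH:1]`

`[CH3:7][OH:5].FC(F)(F)[C:9](c1ccccc1Cl)=[O:1]>>[CH2:7]=[O:5].FC(F)(F)[C@H:9](c1ccccc1Cl)[OH:1]`

As drawn, from left to right, either reaction is an uncatalysed transfer of two hydrogens from an alcohol to a carbonyl group.

Note to self, start with what is the same in the difluoromethyl member and the 2-chlorophenyl member. The alcohol is methanol in both: C7 is its carbon, O5 its oxygen, H7 sits on C7 and H5 sits on O5. The other partner is a ketone in both: C9 is the carbonyl carbon, double-bonded to O1, and it carries a trifluoromethyl group. The bond changes are shared too. H7-C9 forms and H5-O1 forms. H7-C7 breaks and O5-H5 breaks. C7-O5 rises to a double bond, and C9-O1 drops to a single bond.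

The one thing changed is the remaining group on C9. In the difluoromethyl member, this group is a single carbon bearing two fluorines and one hydrogen. In the 2-chlorophenyl member, it is an aryl group attached to C9 through a ring carbon. That ring has six carbons, and the chlorine stands on the ring carbon next to the point of attachment. So the varied group sits directly on C9, an atom that gains a bond to the former H7, and none of its own bonds change as drawn.

Products: formaldehyde from methanol in both, plus a secondary alcohol. In that alcohol, C9 bears the former H7, the hydroxyl oxygen O1, the trifluoromethyl group and the varied group, which makes C9 a stereocentre, drawn as one configuration.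

The barriers are given in electronic energy, in the gas phase; a barrier means, for both members, the height above the separated molecules; the geometries come from B3LYP-D3(BJ)/def2-SVP for both levels; a gap is called only where it is larger than 1.0 kcal/mol.

At B3LYP-D3(BJ)/def2-SVP, the difluoromethyl member has a barrier of 13.4 kcal/mol and the 2-chlorophenyl member one of 16.4 kcal/mol: the two lie 3.0 kcal/mol apart, and the difluoromethyl member has the lower barrier.

At ωB97M-V/def2-TZVP the calculation gives 23.5 kcal/mol for the difluoromethyl member and 25.9 kcal/mol for the 2-chlorophenyl member: the two lie 2.4 kcal/mol apart, and the difluoromethyl member has the lower barrier.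

Going from B3LYP-D3(BJ)/def2-SVP to ωB97M-V/def2-TZVP, the barrier of the difluoromethyl member moves by +10.1 kcal/mol, that of the 2-chlorophenyl member by +9.5 kcal/mol; taken as the 2-chlorophenyl member's barrier less the difluoromethyl member's, the gap is +3.0 kcal/mol at B3LYP-D3(BJ)/def2-SVP and +2.4 kcal/mol at ωB97M-V/def2-TZVP, a move of 0.6 kcal/mol.

Over 250 counted pairs, made of 226 reactions of this class, the median size of a barrier's move is 9.1 kcal/mol, that of a gap's move 0.4 kcal/mol; 0.8 kcal/mol or less is the move of eight gaps in ten; 136 of the pairs have a gap that is called at B3LYP-D3(BJ)/def2-SVP: at ωB97M-V/def2-TZVP the order is kept in 101 of these, turned round in none and too close to call in 35; this pair is one of those counted.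

If a further pair of this class is in question, the gap at ωB97M-V/def2-TZVP is usually found within 0.8 kcal/mol of the gap at B3LYP-D3(BJ)/def2-SVP; against a gap's 0.4 kcal/mol, a barrier's own median move is 9.1 kcal/mol: twice as much or more; the 0.8 kcal/mol comes from the spread of the gaps' moves and says nothing of the error of either level.

This pair's own move of the gap, 0.6 kcal/mol, lies within the 0.8 kcal/mol that covers eight cases of ten; the order of the two holds, with the difluoromethyl member the lower at B3LYP-D3(BJ)/def2-SVP as at ωB97M-V/def2-TZVP.

How often such an estimate holds was counted on some computed cases of the class; for further cases it may hold less often.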